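Each reactant holds a four-membered ring of one oxygen and three carbons: `COc1ccc([C@:4]2(C)[CH:3]=[CH:5][O:2]2)cc1` and `CC(C)(C)[C@:4]1(C)[CH:3]=[CH:5][O:2]1`. In both, O2 is bound to C4 and C5, C5 is doubly bonded to C3, and C3 closes the ring at C4. C4 carries a methyl group and the one group that varies, 4-methoxyphenyl in one member and tert-butyl in the other. The varied group therefore stands directly on an end of the bond that breaks. In the opening to `COc1ccc(/[C:4](C)=[CH:3]/[CH:5]=[O:2])cc1` and `C/[C:4](=[CH:3]\[CH:5]=[O:2])C(C)(C)C`, O2-C4 breaks and C5-C3 drops to a single bond, while C3-C4 and O2-C5 each rise to a double bond.

What can a group on C4 do to this step? The forecaster reasoned that C4 would take on positive character as O2-C4 stretched. It expected a group able to feed electron density into C4 to stabilise the transition state. The forecaster pictured the aryl ring conjugating with C4, and the methoxy group should make that ring a strong donor. The tert-butyl group should offer only weak help. The forecaster expected the 4-methoxyphenyl member to have the lower barrier, and it expected a moderate margin.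

What follows is electronic energy at ωB97M-V/def2-TZVP on geometries from B3LYP-D3(BJ)/def2-SVP in the gas phase wherever nothing else is named, with each barrier counted from the reactant at its lowest located minimum. The blind forecast that the 4-methoxyphenyl member would have the lower barrier holds: the barrier in electronic energy above the reactant at its lowest located minimum at ωB97M-V/def2-TZVP//B3LYP-D3(BJ)/def2-SVP in the gas phase for the 4-methoxyphenyl member, 21.3 kcal/mol, is lower than that for the tert-butyl member, 27.5 kcal/mol. Turning to the margin, the blind forecast of 2.5 kcal/mol for the gap by which the 4-methoxyphenyl member would lie below the other, both barriers taken in electronic energy above the reactant at its lowest located minimum at ωB97M-V/def2-TZVP//B3LYP-D3(BJ)/def2-SVP in the gas phase, came out 3.7 kcal/mol too small. What, then, is the difference that has to be accounted for at the saddle point? Set side by side, the barrier in electronic energy above the reactant at its lowest located minimum at ωB97M-V/def2-TZVP//B3LYP-D3(BJ)/def2-SVP in the gas phase of the 4-methoxyphenyl member lies 6.2 kcal/mol below that of the tert-butyl member.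

What has to be known next is how each transition state looks at the reacting atoms. The charges are IAO charges and the bond orders are of Wiberg's kind, in the IAO basis, at B3LYP-D3(BJ)/def2-SVP. The natural place to look is the atom that carries the varied group: the charge on C4 at the transition state of the tert-butyl member, 0.27 e, is more positive than that at the transition state of the 4-methoxyphenyl member, 0.23 e. What about the other end of the breaking bond? The charge on O2 at the transition state of the tert-butyl member, -0.48 e, and that at the transition state of the 4-methoxyphenyl member, -0.48 e, are about the same. Where on the path does each saddle point stand? The transition state is central in both members.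

A sceptic still has to ask where the step ends. The reaction energy in electronic energy between the separate, relaxed molecules of the two sides at ωB97M-V/def2-TZVP//B3LYP-D3(BJ)/def2-SVP in the gas phase for the tert-butyl member, -21.0 kcal/mol, is higher than that for the 4-methoxyphenyl member, -23.9 kcal/mol.

And how much of the gap depends on the method behind the energies? The barrier in electronic energy above the reactant at its lowest located minimum at B3LYP-D3(BJ)/def2-SVP in the gas phase for the 4-methoxyphenyl member, 16.8 kcal/mol, is lower than that for the tert-butyl member, 23.9 kcal/mol.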